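The step is drawn as `N#C[C:8]1=[C:11](C#N)[C@H:5]2[CH2:3][CH2:2][C@@H:1]1[CH:9]=[C:10]2c1ccoc1>>N#C[c:8]1[c:11](C#N)[cH:5][c:10](-c2ccoc2)[cH:9][cH:1]1.[CH2:3]=[CH2:2]`. Read from the left, the reactant is a bicyclic molecule with two bridgehead carbons, C1 and C5, each bearing one hydrogen. Three bridges join them. One bridge is C8 and C11, linked by a double bond, and each of these two carbons carries a cyano group. A second bridge is C9 and C10, also linked by a double bond; C10 carries a furan ring and C9 carries hydrogen. The third bridge is C2-C3, made of two methylene groups. C1 therefore has C8, C9 and C2 as neighbours, and C5 has C11, C10 and C3.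

The bonds that break are C1-C2 and C5-C3, so neither substituted bridge loses a carbon. Each cyano group sits on a carbon next to a bridgehead, and the furan ring does too. C2 and C3 leave as ethene, `[CH2:3]=[CH2:2]`, and C2-C3 rises to a double bond. The six carbons C1, C8, C11, C5, C10 and C9 stay behind as the ring of `N#C[c:8]1[cH:1][cH:9][c:10](-c2ccoc2)[cH:5][c:11]1C#N`, which keeps both cyano groups on adjacent carbons and the furan ring on C10.

As drawn, from left to right, this step is a retro-Diels-Alder loss of an alkene from a bicyclooctadiene to an arene.

The saddle point and the minima on both sides of it were optimised at B3LYP-D3(BJ)/def2-SVP in gas phase, and every other level named below is a single point on those structures. How high is the barrier, and what does each single point give for it? How far does each of those numbers lie from the one at the level of the geometry?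

What follows is electronic energy at B3LYP-D3(BJ)/def2-SVP in the gas phase wherever nothing else is named, with each barrier counted from the reactant at its lowest located minimum. For the loss of ethene, the calculation gives a barrier of 31.2 kcal/mol in electronic energy above the reactant at its lowest located minimum at B3LYP-D3(BJ)/def2-SVP in the gas phase. The opening single point yields a barrier of 32.3 kcal/mol in electronic energy above the reactant at its lowest located minimum at B3LYP/6-31G(d)//B3LYP-D3(BJ)/def2-SVP in the gas phase. Next in the series stands a barrier of 30.9 kcal/mol in electronic energy above the reactant at its lowest located minimum at B3LYP-D3(BJ)/6-31G(d)//B3LYP-D3(BJ)/def2-SVP in the gas phase. Another single point comes to a barrier of 36.1 kcal/mol in electronic energy above the reactant at its lowest located minimum at M06-2X/6-31G(d)//B3LYP-D3(BJ)/def2-SVP in the gas phase. With a further basis set there is a barrier of 34.5 kcal/mol in electronic energy above the reactant at its lowest located minimum at M06-2X/6-311+G(d,p)//B3LYP-D3(BJ)/def2-SVP in the gas phase. The series closes with a barrier of 37.1 kcal/mol in electronic energy above the reactant at its lowest located minimum at ωB97M-V/def2-TZVP//B3LYP-D3(BJ)/def2-SVP in the gas phase.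

Now the reaction energies. The level of the geometry has a 4.8 kcal/mol reaction energy in electronic energy between the separate, relaxed molecules of the two sides at B3LYP-D3(BJ)/def2-SVP in the gas phase. The single points bring a -2.7 kcal/mol reaction energy in electronic energy between the separate, relaxed molecules of the two sides at B3LYP/6-31G(d)//B3LYP-D3(BJ)/def2-SVP in the gas phase and a 4.9 kcal/mol reaction energy in electronic energy between the separate, relaxed molecules of the two sides at B3LYP-D3(BJ)/6-31G(d)//B3LYP-D3(BJ)/def2-SVP in the gas phase. Then come a 9.1 kcal/mol reaction energy in electronic energy between the separate, relaxed molecules of the two sides at M06-2X/6-31G(d)//B3LYP-D3(BJ)/def2-SVP in the gas phase and a 6.7 kcal/mol reaction energy in electronic energy between the separate, relaxed molecules of the two sides at M06-2X/6-311+G(d,p)//B3LYP-D3(BJ)/def2-SVP in the gas phase. The series ends with a 7.3 kcal/mol reaction energy in electronic energy between the separate, relaxed molecules of the two sides at ωB97M-V/def2-TZVP//B3LYP-D3(BJ)/def2-SVP in the gas phase.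

What remains is the distance of each barrier from the one at the level of the geometry. For the opening single point, in electronic energy in the gas phase, the change from B3LYP-D3(BJ)/def2-SVP to B3LYP/6-31G(d)//B3LYP-D3(BJ)/def2-SVP raises the barrier, counted from the reactant at its lowest located minimum, by 1.1 kcal/mol. Next, in electronic energy in the gas phase, the change from B3LYP-D3(BJ)/def2-SVP to B3LYP-D3(BJ)/6-31G(d)//B3LYP-D3(BJ)/def2-SVP moves the barrier, counted from the reactant at its lowest located minimum, by 0.3 kcal/mol, which counts as about the same. For the third single point, in electronic energy in the gas phase, the change from B3LYP-D3(BJ)/def2-SVP to M06-2X/6-31G(d)//B3LYP-D3(BJ)/def2-SVP raises the barrier, counted from the reactant at its lowest located minimum, by 4.9 kcal/mol. Then, in electronic energy in the gas phase, the change from B3LYP-D3(BJ)/def2-SVP to M06-2X/6-311+G(d,p)//B3LYP-D3(BJ)/def2-SVP raises the barrier, counted from the reactant at its lowest located minimum, by 3.3 kcal/mol. To close the series, in electronic energy in the gas phase, the change from B3LYP-D3(BJ)/def2-SVP to ωB97M-V/def2-TZVP//B3LYP-D3(BJ)/def2-SVP raises the barrier, counted from the reactant at its lowest located minimum, by 5.9 kcal/mol.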